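The ring of atoms in which the bonds change has six members at the saddle point, endo in shape, of the reaction `O=[S@:3]1[O:5][CH2:1][CH:8]=[CH:4][C@@H:9]1c1ccccc1Cl>>O=[S:3]=[O:5].Clc1ccccc1/[CH:9]=[CH:4]\[CH:8]=[CH2:1]`. The step drawn here, read from left to right, is a retro-hetero-Diels-Alder loss of sulfur dioxide from a sultine to a diene. The sultine's own ring, six-membered as drawn, runs from S3 through O5, C1, C8 and C4 to C9, which closes it onto S3. S3 is a stereocentre as drawn: it is bonded to O5 and C9 and carries a second oxygen by a double bond. C9, likewise a stereocentre, bears one hydrogen and an ortho-chlorophenyl group. C1 is a methylene group between O5 and C8, and C8 and C4, each with one hydrogen, are joined by a carbon-carbon double bond. Two single bonds of the ring break: C9-S3, between carbon and sulfur, and C1-O5, between carbon and oxygen. O5-S3 rises to a double bond, and S3 with its two oxygens is now sulfur dioxide. In the carbon chain, C4-C8 drops to a single bond, while C9-C4 and C8-C1 each rise to a double bond. The new diene is open-chain, with C1 as its methylene end and C9 as the end bearing the aryl group and one hydrogen; across C9-C4, as drawn, the aryl group and C8 stand cis. In this class one molecule passes through the saddle point; level, geometries and harmonic frequencies: B3LYP-D3(BJ)/def2-SVP; an ideal gas, 298.15 K, 1 atm; barriers count from the reactant at its lowest located minimum. Three terms lead from the electronic barrier to the free energy of activation: zero-point energy, thermal enthalpy, and minus the temperature times the entropy, each as a change. -1.5 kcal/mol: that is the correction of this step, whose barrier is 23.2 kcal/mol in electronic energy and 21.7 kcal/mol in free energy. Four in five of 324 counted steps of the class show a correction from -2.3 kcal/mol to -1.2 kcal/mol, median -1.9 kcal/mol; this step's correction lies inside that range. Taking 1.9 kcal/mol off the electronic barrier of each of these steps gave the one in free energy to within 0.7 kcal/mol in at least four cases in five: the margin to keep. Here: 21.3 kcal/mol with the median correction, 21.7 kcal/mol by the calculation: 0.4 kcal/mol apart, inside the margin.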